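`FC(F)(F)c1cccc([C@@H:9]([CH2:6][CH:3]=[CH2:1])[CH:4]=[CH2:7])c1>>FC(F)(F)c1cccc(/[CH:9]=[CH:4]/[CH2:7][CH2:1][CH:3]=[CH2:6])c1`

`c1ccc(O[C@H:9]([CH2:6][CH:3]=[CH2:1])[CH:4]=[CH2:7])cc1>>c1ccc(O/[CH:9]=[CH:4]/[CH2:7][CH2:1][CH:3]=[CH2:6])cc1`

One class holds both reactions shown: taken from left to right as drawn, either one is a Cope rearrangement.

The single change between the two structures is the group on C9: the 3-(trifluoromethyl)phenyl member has a benzene ring bonded to C9 through a ring carbon, with a trifluoromethyl group in the meta position of that ring, and the phenoxy member has an oxygen atom bonded to C9, with an unsubstituted phenyl ring on that oxygen. On the left-hand side of each reaction stands an open chain of six carbon atoms in the sequence C1, C3, C6, C9, C4, C7, with a double bond at either end and with C1 and C7 as methylene ends. C9 bears the varied group and one hydrogen and is a stereocentre. On the right-hand side stands a chain with the sequence C9, C4, C7, C1, C3, C6: C1-C7 is a new bond, and C6-C9 is gone. C3-C6 rises to a double bond, C9-C4 rises to a double bond, C1-C3 drops to a single bond and C4-C7 drops to a single bond. C6 is now a methylene end, and the double bond at the other end of the chain, drawn trans, carries the varied group. In both members that group stands directly on an atom whose bonds change: on the left-hand side on the saturated C9 of the bond C6-C9, on the right-hand side on C9 of the double bond C9-C4.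

Only the level changes; the reaction energies stay electronic and in the gas phase; the four numbers rest on the structures optimised at B3LYP-D3(BJ)/def2-SVP; both reaction energies are defined alike: the difference between the reactant and the product, each at its lowest located minimum, with the left-hand side subtracted; which member has the lower, that is the more negative, reaction energy is said only for differences above 1.0 kcal/mol.

For the reaction energy at B3LYP-D3(BJ)/def2-SVP the calculation returns -5.4 kcal/mol for the 3-(trifluoromethyl)phenyl member and -2.4 kcal/mol for the phenoxy member; the 3-(trifluoromethyl)phenyl member's reaction energy is the lower of the two, by 3.0 kcal/mol.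

At ωB97M-V/def2-TZVP the reaction energy of the 3-(trifluoromethyl)phenyl member is -3.0 kcal/mol and that of the phenoxy member -1.2 kcal/mol; the two differ by 1.8 kcal/mol, with the 3-(trifluoromethyl)phenyl member the lower.

On paper, the phenoxy member's reaction forwards and the 3-(trifluoromethyl)phenyl member's backwards add up to an exchange, whose energy is the phenoxy member's reaction energy less the 3-(trifluoromethyl)phenyl member's.

The shifts from B3LYP-D3(BJ)/def2-SVP to ωB97M-V/def2-TZVP are +2.4 kcal/mol (the 3-(trifluoromethyl)phenyl member) and +1.2 kcal/mol (the phenoxy member); the difference was +3.0 kcal/mol and becomes +1.8 kcal/mol: a change of 1.2 kcal/mol.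

For 265 counted pairs from 208 reactions of the class, 0.7 kcal/mol is the median size of a difference's change, 1.7 kcal/mol that of a reaction energy's shift; in eight pairs out of ten the change is 1.3 kcal/mol or less; a lower member can be named at B3LYP-D3(BJ)/def2-SVP in 193 pairs: at ωB97M-V/def2-TZVP the same member is lower in 163, the other in none, and the call is too close in 30; this pair was itself counted for the class.

In the case of one more pair from this class, no correction is applied: the difference at B3LYP-D3(BJ)/def2-SVP is taken over at ωB97M-V/def2-TZVP, and eight times out of ten that misses by 1.3 kcal/mol or less; in 163 of the 193 ranked pairs the lower member stays the same; a difference changes by 0.7 kcal/mol in the median, a reaction energy on its own shifts by 1.7 kcal/mol: at least twice as much; the counts compare one setting with the other and give no verdict on either level.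

For this pair the rule is off by 1.2 kcal/mol, a miss within the 1.3 kcal/mol that covers eight pairs in ten; the ranking is the same both times: the 3-(trifluoromethyl)phenyl member lies lower at B3LYP-D3(BJ)/def2-SVP and at ωB97M-V/def2-TZVP.

How often such an estimate holds was counted on some computed cases of the class; for further cases it may hold less often.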